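A: Both sides of the step keep the same sulfonamide nitrogen, with its benzothiazole ring and its aminophenyl sulfonyl group, and neither of those groups takes part. Here is the step: `[CoH:4]<-1(<-[C-]#[O+])(<-[C-]#[O+])(<-[CH2:3]=[CH:2]1CN(c1nc2c(cccc2)s1)S(=O)(c1cccc(c1)N)=O)<-[P:1](C)(C)C>>[Co:4]([C@H:2]([CH3:3])CN(c1sc2ccccc2n1)S(c1cccc(c1)N)(=O)=O)(<-[C-]#[O+])(<-[C-]#[O+])<-[P:1](C)(C)C`.

B: What sits on the metal?

A: In the starting complex Co4 bears trimethylphosphine and two carbon monoxide ligands. H4 and the alkene carbons C2 and C3 complete the set, and a methylene group joins C2 to the sulfonamide nitrogen.

B: And what happens to them?

A: The step is a hydride shift from cobalt to the end carbon of a bound alkene. On the end side, C2 carries the cobalt and C3 has become a methyl group.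

B: How do the ligands stand around the metal?

A: At the start P1 stands opposite H4 on Co4, and at the end it stands beside H4. The alkene starts turned across the bond from Co4 to H4 and must line up on the way.

B: Where do the figures come from?

A: Structures and energies were computed with a neural network potential, OrbMol v2; OrbMol v2 imitates ωB97M-V/def2-TZVPD, and a small network trained at this level on like steps corrected both geometries and energies. All three points were calculated with paired spins, as a singlet. One arrangement of the ligands was computed.

B: The forecaster saw the structures, the type of step, the method and a remark on the start, but no number. The forecaster pictured a saturated hydride and reasoned that back-donation from the electron-rich metal held the alkene in its starting orientation, which added to the barrier once the alkene had to turn. It judged that the moving hydrogen left the substituted carbon, with its bulky sulfonamide arm, next to the metal and its ligands, adding some steric strain. It also reasoned that hydride migration on a late first-row metal was normally easy, as the spherical orbital of hydrogen bonds in several directions at once, and it expected a moderate barrier. The forecaster saw the product as a formally unsaturated alkyl that traded a metal-hydrogen bond and the hold of the alkene for a carbon-hydrogen bond and a hindered secondary metal-carbon bond. It expected an agostic contact from the new methyl group, or a weak contact from a sulfonyl oxygen or the benzothiazole nitrogen, to recover part of the loss, and it placed the reaction as nearly thermoneutral and slightly uphill. For the saddle point it expected an agostic shape, with H4 still firmly on Co4, only modestly stretched, and the forming C3-H4 distance still long.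

A: What did the calculation give for the energy?

B: Energies are gas-phase electronic energy, counted from the starting minimum. The step carries a barrier of 9.9 kcal/mol. The path started from one starting conformer. The guess for the barrier, 14.0 kcal/mol, proved 4.1 kcal/mol too high. The end lies 2.1 kcal/mol above the start, which leaves a return barrier of 7.8 kcal/mol. On the end minus the start the forecaster gave 2.0 kcal/mol, which is 0.1 kcal/mol too low. Zero-point energy is not part of the electronic energies, and a hydrogen moves in this step.

A: And the atoms around the moving hydrogen?

B: C3-H4 forms, and Co4-H4 and Co4-C3 pass into an agostic contact. The drawing leaves it out, but at the end H4 and C3 are still held by Co4, an agostic contact. C3-H4 goes from 1.62 Å at the top to 1.16 Å at the finish. The guess for C3-H4 at the saddle, 1.70 Å, ended up 0.08 Å too long. Co4-H4 moves from 1.46 Å at the outset to 1.50 Å at the top and to 1.74 Å at the finish. For Co4-H4 in the transition state the guess, 1.50 Å, equals what was computed. Co4-C3 stands at 2.10 Å at the top, against 2.04 Å at the outset and 2.19 Å at the finish.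

A: What about the alkene carbons and the phosphine?

B: At the outset C2-C3 is 1.40 Å, at the top 1.40 Å, at the finish 1.50 Å. Co4-C2 moves from 2.07 Å at the top to 1.95 Å at the finish. At the top Co4-P1 comes to 2.18 Å; it is 2.22 Å at the outset and 2.20 Å at the finish.

A: What shape do the moving atoms take at the saddle point?

B: The angle Co4-H4-C3 is 85° at the top, and at the top the angle C2-Co4-H4 comes to 89°. No other reactive group of the molecule was tested. Which carbon ends on cobalt was set by the drawing and not found by the calculation.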